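I start with what is drawn: `C[C@H:6]1[CH:7]=[C:5](C(=O)C(F)(F)F)[CH2:3][S:8]1(=O)=O>>C/[CH:6]=[CH:7]/[C:5](C(=O)C(F)(F)F)=[CH2:3].O=[S:8]=O`. The ring has five atoms: S8, C3, C5, C7 and C6. S8 carries two oxygens. C6 carries a methyl group. C5 carries the trifluoroacetyl group and is double-bonded to C7. C3 is a methylene end, joined to C5 and S8.

I commit to the bond changes now. C6-S8 breaks. C3-S8 breaks. C6-C7 rises to a double bond, C5-C3 rises to a double bond, and C7-C5 drops to a single bond. S8 leaves with its two oxygens.

As drawn, from left to right, this step is a cheletropic loss of sulfur dioxide from a 3-sulfolene to a diene.

How high is the climb? The forecaster reasoned that this loss would be orbitally allowed yet demanding. The forecaster thought that the trifluoroacetyl group would stabilise the developing allylic character at the saddle point. What about the overall balance? The forecaster expected it to be uphill in electronic energy. It reasoned that two strong carbon-sulfur bonds would be traded for one additional carbon-carbon pi bond and conjugation. It also expected the conjugating group to stabilise the product side.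

Now I need a convention. Unless something else is named, an energy here is an electronic energy at ωB97M-V/def2-TZVP on geometries from B3LYP-D3(BJ)/def2-SVP in the gas phase, and a barrier is counted from the reactant at its lowest located minimum.

On that footing, the calculation finds a barrier in electronic energy above the reactant at its lowest located minimum at ωB97M-V/def2-TZVP//B3LYP-D3(BJ)/def2-SVP in the gas phase that comes to 33.1 kcal/mol. The blind forecast of 37.0 kcal/mol for the barrier in electronic energy above the reactant at its lowest located minimum at ωB97M-V/def2-TZVP//B3LYP-D3(BJ)/def2-SVP in the gas phase came out 3.9 kcal/mol too high.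

Next question: where does the count start? The path has a reactant end, and the minimum there is a starting point of its own. I note a barrier in electronic energy above the minimum at the reactant end of the path at ωB97M-V/def2-TZVP//B3LYP-D3(BJ)/def2-SVP in the gas phase that comes to 31.8 kcal/mol.

I move on to the method and leave the structures alone. Keeping the structures of the saddle point and of the minima on both sides as B3LYP-D3(BJ)/def2-SVP gave them, the barrier in electronic energy above the reactant at its lowest located minimum in the gas phase is 19.4 kcal/mol at B3LYP-D3(BJ)/def2-SVP, 21.3 kcal/mol at B3LYP/6-31G(d), 29.7 kcal/mol at M06-2X/6-31G(d), 32.9 kcal/mol at ωB97X-D/def2-TZVP and 33.1 kcal/mol at ωB97M-V/def2-TZVP.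

Now each shift, one method at a time. Set against B3LYP-D3(BJ)/def2-SVP, B3LYP/6-31G(d)//B3LYP-D3(BJ)/def2-SVP raises the barrier, counted from the reactant at its lowest located minimum, by 1.9 kcal/mol, both in electronic energy in the gas phase. Next, set against B3LYP-D3(BJ)/def2-SVP, M06-2X/6-31G(d)//B3LYP-D3(BJ)/def2-SVP raises the barrier, counted from the reactant at its lowest located minimum, by 10.3 kcal/mol, both in electronic energy in the gas phase. And last, set against B3LYP-D3(BJ)/def2-SVP, ωB97X-D/def2-TZVP//B3LYP-D3(BJ)/def2-SVP raises the barrier, counted from the reactant at its lowest located minimum, by 13.5 kcal/mol, both in electronic energy in the gas phase.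

Where does the step lead? I land on a reaction energy in electronic energy between the minima at the two ends of the path at ωB97M-V/def2-TZVP//B3LYP-D3(BJ)/def2-SVP in the gas phase that comes to 12.9 kcal/mol. The geometry's own method has a reaction energy in electronic energy between the minima at the two ends of the path at B3LYP-D3(BJ)/def2-SVP in the gas phase that comes to 1.0 kcal/mol. One more figure remains, and the calculation lists it as a reaction energy in electronic energy between the separate, relaxed molecules of the two sides at ωB97M-V/def2-TZVP//B3LYP-D3(BJ)/def2-SVP in the gas phase that comes to 18.8 kcal/mol. On the balance of the whole step, the blind forecast of 15.0 kcal/mol for the reaction energy in electronic energy between the separate, relaxed molecules of the two sides at ωB97M-V/def2-TZVP//B3LYP-D3(BJ)/def2-SVP in the gas phase came out 3.8 kcal/mol too low.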